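What exactly changes between these two molecules, and what margin do I keep on a further step of the same class?

Take the reacting atoms and the groups on them, as drawn: `C/[N:3]=[C:8](\c1cccc([N+](=O)[O-])c1)[O:4][C:7](C)=O>>C[N:3]([C:8](c1cccc([N+](=O)[O-])c1)=[O:4])[C:7](C)=O`. As drawn, from left to right, this step is a Mumm rearrangement.

Let us go through it slowly. Both sides hold the same atoms, so one molecule turns into one isomer. On the left, N3 carries a methyl group and stands in a double bond to C8. C8 bears a phenyl ring with a nitro group in the meta position, and its third partner is O4. O4 is the bridge between C8 and C7. C7 is the carbonyl carbon of an acetyl group, with a methyl group and its own doubly bonded oxygen beside O4. The reactant is an isoimide: a carbon-nitrogen double bond on one side of the bridging oxygen, an acyl carbonyl on the other.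

On the right, the molecule is an imide. N3 is bonded to three carbons: its methyl group, C7 and C8. C7 and C8 are both carbonyl carbons, and N3 stands between them. O4 has a single partner, C8, and is the carbonyl oxygen next to the ring.

Now the bonds. N3-C7 forms, and it is the new bond of the product side. O4-C7 breaks, and C7 passes from O4 to N3 with its methyl group and its carbonyl oxygen. C8-O4 rises to a double bond. C8-N3 drops to a single bond.

All energies are electronic energies in the gas phase; both levels are run on one set of geometries, from B3LYP-D3(BJ)/def2-SVP; each reaction energy is taken between the reactant and the product, each at its lowest located minimum. This step's reaction energy reads -18.4 kcal/mol at B3LYP-D3(BJ)/def2-SVP and -15.5 kcal/mol at ωB97M-V/def2-TZVP: a shift of +2.9 kcal/mol. For this class (147 counted steps), the median shift is +2.3 kcal/mol, with eight of ten between +1.5 kcal/mol and +3.1 kcal/mol; among those counted, this step lies inside that span. On a further step of the class, add 2.3 kcal/mol to the value at B3LYP-D3(BJ)/def2-SVP, and the result estimates its reaction energy at ωB97M-V/def2-TZVP, with a margin of 0.8 kcal/mol, as far as that span reaches from the median; the margin tells how well the one level can stand in for the other in this class, not how accurate either is. This step by the rule: -18.4 kcal/mol plus 2.3 kcal/mol comes to -16.1 kcal/mol, where ωB97M-V/def2-TZVP gives -15.5 kcal/mol, 0.6 kcal/mol away, inside the margin.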